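`C[N:7]([CH:6]=[O:3])[SiH:4](C)C>>C/[N:7]=[CH:6]/[O:3][SiH:4](C)C`

`COC(OC)[C:6](=[O:3])[N:7](C)[SiH:4](C)C>>COC(OC)/[C:6]([O:3][SiH:4](C)C)=[N:7]\C`

One class holds both reactions shown: taken from left to right as drawn, either one is a 1,3-shift of a silyl group from nitrogen to oxygen.

The same four atoms carry the change in the hydrogen member and the dimethoxymethyl member: N7, C6, O3 and Si4. On the left-hand side of each member stands an amide: C6 is the carbonyl carbon with O3 on it, and N7 holds a methyl group and, through Si4, a dimethylsilyl group. On the right-hand side of each member stands a silyl imidate, with the dimethylsilyl group sitting on oxygen. The Si4-O3 bond is new on the right-hand side, and the Si4-N7 bond is gone. The C6-O3 bond drops to a single bond, and the N7-C6 bond rises to a double bond. One group separates the two reactions, and it stands on C6 on both sides. In the hydrogen member that group is a hydrogen atom, which makes the left-hand side a formamide. In the dimethoxymethyl member it is a dimethoxymethyl group, whose central carbon is bonded directly to C6. That carbon holds two methoxy groups and one hydrogen atom. C6 is itself an atom whose bonds change, and it is bonded to both N7 and O3 on each side.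

Neither the kind of energy nor the level changes: each number is an electronic reaction energy at B3LYP-D3(BJ)/def2-SVP; a difference of 1.0 kcal/mol or less is too close to call; above that, the lower reaction energy is the more negative or less positive one; the same structures, those optimised in the gas phase, are used in both media; both reaction energies are defined alike: the difference between the reactant and the product, each at its lowest located minimum, with the left-hand side subtracted.

Taken in the gas phase, the reaction energy is 4.7 kcal/mol in the hydrogen member's case and 6.4 kcal/mol in the dimethoxymethyl member's; the difference comes to 1.7 kcal/mol, and the lower value belongs to the hydrogen member.

In a conductor-like polarizable continuum model of toluene, 5.8 kcal/mol is computed as the reaction energy of the hydrogen member, 7.1 kcal/mol as that of the dimethoxymethyl member, so that the hydrogen member lies 1.3 kcal/mol lower.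

Subtracting the hydrogen member's reaction energy from the dimethoxymethyl member's gives the energy of a formal exchange: the dimethoxymethyl member's reaction forwards, the hydrogen member's backwards.

On going from the gas phase to the conductor-like model of toluene the reaction energy of the hydrogen member shifts by +1.1 kcal/mol, the one of the dimethoxymethyl member by +0.7 kcal/mol; the difference reads +1.7 kcal/mol in the gas phase and +1.3 kcal/mol in the conductor-like model of toluene and so changes by 0.4 kcal/mol.

For this class the count runs over 216 pairs, which draw on 160 reactions: by size, reaction energies shift by 1.1 kcal/mol in the median and differences change by 0.2 kcal/mol; eight in ten differences change by no more than 0.3 kcal/mol; of 95 pairs with a lower member in the gas phase, that member is still the lower in the conductor-like model of toluene in 88, the other one in none, and the call is too close in 7; this pair was itself counted.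

If the pair is a new one of this class, take the difference in the conductor-like model of toluene to be its value in the gas phase: within 0.3 kcal/mol of that value eight times out of ten; the lower member stays the lower in 88 of 95 pairs that can be ranked; single reaction energies are shifted at least twice as much, 1.1 kcal/mol against 0.2 kcal/mol in the median; what is measured is the change of medium, not the error of the continuum model.

This pair: a change of 0.4 kcal/mol in the difference, outside the 0.3 kcal/mol that covers eight pairs in ten; the ranking is the same both times: the hydrogen member lies lower in the gas phase and in the conductor-like model of toluene.

How often such an estimate holds was counted on some computed cases of the class; for further cases it may hold less often.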